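`O=[C:8]1[CH2:7][CH2:2][C@@H:5]1c1ccccn1`

The question is what happens to the barrier for cleaving a cyclobutanone into ketene and an alkene when the group on C5 is changed from 2-pyridyl to fluoro. The two reactants are `O=[C:8]1[CH2:7][CH2:2][C@@H:5]1c1ccccn1` and `O=[C:8]1[CH2:7][CH2:2][C@@H:5]1F`, each a four-membered ring with one carbonyl group. In both, C8 is the carbonyl carbon, C7 and C2 are methylene carbons, and C5 carries the varied group and one hydrogen. C5 is bonded to C8 and to C2, so the group sits directly on a reacting atom. Two bonds break, C7-C2 and C5-C8. C7-C8 rises to a double bond in the ketene, `C=C=O`, and C2-C5 rises to a double bond in the alkene, `[CH2:2]=[CH:5]c1ccccn1` in one member and `[CH2:2]=[CH:5]F` in the other. So C5 goes from a saturated ring carbon to a vinyl carbon that still bears its group.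

From the structures one would expect the outcome to hang on what the group does at a carbon that loses a bond and gains double-bond character. The forecaster reasoned that the 2-pyridyl ring would spread the developing electron density at C5 through conjugation. It expected the transition state to share in the conjugation of the vinylpyridine product. Fluorine was thought to stabilise a saturated carbon better than a vinyl carbon. The forecaster argued that fluorine would offer no extended pi system, and that its lone-pair donation would be weak compensation. The forecaster concluded that the 2-pyridyl member would have the lower barrier. It guessed the gap from what conjugation would give a developing double bond.

Energies are given in electronic energy at ωB97M-V/def2-TZVP//B3LYP-D3(BJ)/def2-SVP in the gas phase, unless something else is named, and a barrier is counted from the reactant at its lowest located minimum. The blind forecast that the 2-pyridyl member would have the lower barrier holds: the barrier in electronic energy above the reactant at its lowest located minimum at ωB97M-V/def2-TZVP//B3LYP-D3(BJ)/def2-SVP in the gas phase for the fluoro member, 57.0 kcal/mol, is higher than that for the 2-pyridyl member, 53.1 kcal/mol. On the size of the gap, the blind forecast of 5.0 kcal/mol for the gap by which the 2-pyridyl member would lie below the other, both barriers taken in electronic energy above the reactant at its lowest located minimum at ωB97M-V/def2-TZVP//B3LYP-D3(BJ)/def2-SVP in the gas phase, came out 1.1 kcal/mol too large, which counts as a hit. Put as a single change at C5, the barrier in electronic energy above the reactant at its lowest located minimum at ωB97M-V/def2-TZVP//B3LYP-D3(BJ)/def2-SVP in the gas phase of the 2-pyridyl member lies 3.9 kcal/mol below that of the fluoro member.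

The two transition states come next, and the bond to take up at once is the one that leaves the carbon bearing the group. That bond is C5-C8. C5-C8 at the transition state of the 2-pyridyl member, 1.86 Å, is longer than that bond at the transition state of the fluoro member, 1.75 Å. The second breaking bond lies on the opposite side of the ring, between the methylene carbons C7 and C2. Here C7-C2 at the transition state of the 2-pyridyl member, 2.36 Å, is shorter than that bond at the transition state of the fluoro member, 2.48 Å. How far each bond has changed is a matter of bond orders, and the bond orders are of Wiberg's kind, in the IAO basis, at B3LYP-D3(BJ)/def2-SVP. C7-C2 is further along than C5-C8 at the transition state of the 2-pyridyl member, and at the transition state of the fluoro member, C7-C2 is further along than C5-C8. The mean share of their change in bond order that the two breaking bonds have made at the transition state of the fluoro member, 50%, and that at the transition state of the 2-pyridyl member, 55%, are about the same. How evenly do the two breaking bonds change? The synchronicity at the transition state of the fluoro member, 0.71, is smaller than that at the transition state of the 2-pyridyl member, 0.82. On the place of the saddle point along the path, the transition state is central in both members. Where the step ends, the reaction energy in electronic energy between the separate, relaxed molecules of the two sides at ωB97M-V/def2-TZVP//B3LYP-D3(BJ)/def2-SVP in the gas phase for the 2-pyridyl member, 25.3 kcal/mol, is higher than that for the fluoro member, 23.3 kcal/mol.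

Does the C5-C8 distance at the transition state go along with the barrier in this pair?

In this pair the lower barrier in electronic energy above the reactant at its lowest located minimum at ωB97M-V/def2-TZVP//B3LYP-D3(BJ)/def2-SVP in the gas phase goes with the longer C5-C8 distance at the transition state.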